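A: Seeing `c1c(/C=C/C(N2CCN(C2=O)C(=O)[C:9](=[CH2:8])C)=O)ccc(c1)F.C[N:1]([CH2:5])C>>C[C:9](C(=O)N1CCN(C1=O)C(=O)/C=C/c1ccc(F)cc1)[CH2:8][CH2:5][N:1](C)C`, the forecaster thought of a polar match between the radical and the alkene.

B: What is the step as drawn?

A: As drawn, the step is an addition of a carbon radical at the methylene end of an alkene that bears a carbonyl group.

B: Which atoms take part?

A: C5 of the dimethylaminomethyl radical bonds to the methylene carbon C8 of the substrate. C8-C5 forms, C8-C9 falls to a single bond, and C9 bears the unpaired electron in the product.

B: What made the match look good to the forecaster?

A: The forecaster reasoned that the lone pair on N1 made C5 a strongly nucleophilic carbon radical. It argued that the alkene was electron-poor because its carbonyl group belonged to an acyl imide. Charge transfer from the radical into the alkene should stabilise the transition state.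

B: Would the barrier vanish, then?

A: The forecaster judged that it would remain. The methyl group on C9 should reduce the electrophilicity slightly, and twisting the methacryloyl unit out of conjugation with its carbonyl group might cost a little. Some binding between the two partners would also have to be given up at the saddle point.

B: And the look of the transition state?

A: The step should be strongly exothermic, since it would trade a pi bond for a carbon-carbon sigma bond. The forecaster reasoned that the transition state would therefore be early, with C8-C5 long.

B: What stands behind the numbers?

A: The neural network potential OrbMol v2 provided coordinates and energies. The measure is gas-phase electronic energy, from the partners' complex.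

B: How much energy separates the two sides?

A: The calculation yields a reaction energy that comes to -23.8 kcal/mol from start to end of the path.

B: How high is the barrier?

A: The step needs a 2.7 kcal/mol barrier. The blind forecast of 5.5 kcal/mol for the barrier proved 2.8 kcal/mol too high. A single arrangement and conformer of the partners was followed, and a lower one may exist.

B: Now the bonds. What of C8-C9 and N1-C5?

A: In the computed reactants they appear as C8-C9 at 1.33 Å at the reactant end and N1-C5 at 1.38 Å in the path's first minimum.

B: And on the other side?

A: Here stand C8-C9 at 1.48 Å at the product end of the path and N1-C5 at 1.44 Å at the path's end.

B: At the saddle point?

A: The optimised structure has a C8-C9 separation of 1.35 Å in the transition structure and N1-C5 at 1.36 Å at the transition state.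

B: And the new bond?

A: It appears as C8-C5 at 1.56 Å at the product end.

B: And at the saddle point itself?

A: There the calculation places C8-C5 at 2.60 Å at the saddle. The guess of 2.34 Å for C8-C5 was 0.26 Å too short. The potential approximates ωB97M-V/def2-TZVPD.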